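Which bonds change in `C=C/[CH:4]=[N+:8](\C)[CH2-:9].C[C:2]#[C:3]c1ncco1>>C=C[C@@H:4]1[N:8](C)[CH2:9][C:3](c2ncco2)=[C:2]1C`, and how high is its barrier?

Two new bonds have to be made, C4-C2 and C9-C3, while C4-N8 drops to a single bond and C2-C3 drops to a double bond. As drawn, from left to right, this step is a 1,3-dipolar cycloaddition of an azomethine ylide to an alkyne.

Look at the ylide, `C=C/[CH:4]=[N+:8](\C)[CH2-:9]`. Its reacting chain runs C4, N8, C9. C4 carries one hydrogen and a vinyl group, N8 carries a methyl group and the formal positive charge, and C9 is a methylene end with the formal negative charge. The alkyne, `C[C:2]#[C:3]c1ncco1`, has its triple bond between C2 and C3. C2 carries a methyl group, and C3 carries an oxazole ring, attached through the ring carbon that lies between the ring nitrogen and the ring oxygen. The product, `C=C[C@@H:4]1[N:8](C)[CH2:9][C:3](c2ncco2)=[C:2]1C`, has a new ring of five atoms: N8, C4, C2, C3 and C9. C4 is now a stereocentre bearing the vinyl group and one hydrogen, C9 is a ring methylene, and N8 is a neutral ring nitrogen. C2 and C3, the ends of the ring's double bond, bear the methyl group and the oxazole ring.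

Gas phase, electronic energies, barriers from the complex of the two partners; the geometries come from B3LYP-D3(BJ)/def2-SVP. At M06-2X/def2-TZVP this step's barrier is 7.6 kcal/mol, at ωB97M-V/def2-TZVP 6.6 kcal/mol: a move by -1.0 kcal/mol. The median move among 37 steps of its class computed alike is -0.3 kcal/mol; eight of ten moves range from -0.8 kcal/mol to -0.1 kcal/mol: this step lies under the lower end of that span. Little comes from the class's median move, -0.3 kcal/mol, so look to the allowance; the ωB97M-V/def2-TZVP barrier of a next step computed alike is estimated from its M06-2X/def2-TZVP barrier by adding the class's median, and 0.5 kcal/mol is the allowance: in the class itself that held for eight of ten or more of the steps. With nothing added this step's barriers at M06-2X/def2-TZVP and at ωB97M-V/def2-TZVP lie 1.0 kcal/mol apart; with the median added the sum reads 7.3 kcal/mol and misses by 0.7 kcal/mol: outside the allowance. This step does not belong to the 37 steps counted.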